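Look at what sits on and beside the reacting atoms in `C[C@@H]1[C@@H](C(=O)N(C)C)[C@H:3]2[N:2]=[N:8][C@:1]1(C)[N:7]=[N:5]2>>C[C@@H]1[C@@H](C(=O)N(C)C)[CH:3]=[N:2][N:8]=[C:1]1C.[N:5]#[N:7]`. C1 carries a methyl group, and its carbon neighbour in the two-carbon bridge carries a second methyl group and a hydrogen. C3 carries a hydrogen, and its carbon neighbour in that bridge carries the dimethylamide group. The two ends of the skeleton are different, then: C1 has a methyl group where C3 has a hydrogen.

What holds the reactant together? C1 and C3 are the two bridgeheads of a bicyclic skeleton, and three bridges run between them: the pair N2 and N8 joined by a double bond, the pair N7 and N5 joined by a double bond, and the two-carbon bridge. Any two of these bridges make a six-membered ring.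

Now read the right-hand side. What has left? The pair N5 and N7, as a molecule of dinitrogen. What remains? A six-membered ring of C1, N8, N2, C3 and the two bridge carbons, which keep their substituents. How many bonds must break? Two: C1-N7 and N5-C3. N7-N5 rises to a triple bond. C1-N8 and C3-N2 each rise to a double bond, and N2-N8 drops to a single bond. So the ring ends up with two carbon-nitrogen double bonds joined through N2-N8. What does the drawing leave open? How high the barrier of this step is.

No structure was relaxed in a solvent: each number there rests on single points at the gas-phase geometries and is set against the gas phase; energies are electronic, at B3LYP-D3(BJ)/def2-SVP, the barrier counted from the minimum at the reactant end of the path; 0.5 kcal/mol or less counts as about the same. For this loss of dinitrogen the calculation finds a barrier of 9.4 kcal/mol in the gas phase. In acetonitrile the conductor-like model raises the barrier by 0.3 kcal/mol and SMD raises it by 0.7 kcal/mol: the first counts as about the same as in the gas phase. In toluene the conductor-like model raises the barrier by 0.2 kcal/mol and SMD raises it by 0.4 kcal/mol: both count as about the same as in the gas phase. Acetonitrile and toluene leave the barrier about where the other does, 0.1 kcal/mol apart, both in the conductor-like model. By charge is meant the IAO charge. The labelled atoms are the bridgehead carbons C1 and C3 and the four nitrogens N2, N5, N7 and N8, and at them C1-N7 and N5-C3 break, C1-N8 and C3-N2 rise to double bonds, N2-N8 drops to a single bond and N7-N5 rises to a triple bond. At the transition state the labelled atoms bear about as much charge, signs aside, as at the reactant end of the path. Take 100 steps computed alike whose labelled atoms bear about as much charge, signs aside, at the transition state: acetonitrile in the conductor-like model lowers the barrier in 47 of them, leaves it about the same in 35 and raises it in 18; this step is among the 35 with about the same barrier; in SMD acetonitrile raises this step's barrier.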